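Which bonds change in `COC(OC)/[CH:1]=[CH:8]/[CH2:5][S@:2](C)=[O:9]>>COC(OC)[C@@H:1]([CH:8]=[CH2:5])[O:9][S:2]C`, and what sits at the reacting atoms? C1-O9 has to form and C5-S2 has to break. The step drawn here, read from left to right, is a [2,3]-sigmatropic rearrangement of an allylic sulfoxide or selenoxide (the Mislow-Evans type). The reactant is an open chain. C1 and C8 are joined by a double bond drawn E, and each of them carries one hydrogen. C1 also bears a carbon with one hydrogen and two methoxy groups. C8 is bonded to C5, a methylene carbon, and C5 is bonded to S2. S2 is a stereocentre as drawn, with a methyl group and O9 on it. The product is a sulfenate ester, in which O9 stands between C1 and S2, and S2 has O9 and the methyl carbon as its two neighbours. C1 is a stereocentre as drawn, bearing hydrogen, O9, C8 and the carbon with the methoxy groups. C8-C5 rises to a double bond, and C5 is a terminal methylene carbon in the product. C1-C8 drops to a single bond. S2-O9 drops to a single bond. At the saddle point C1, C8, C5, S2 and O9 form a ring of five atoms. Every barrier here is an electronic energy at B3LYP-D3(BJ)/def2-SVP; a solvent model enters by single points alone, on the geometries optimised in the gas phase; every barrier is taken from the reactant at its lowest located minimum. In the gas phase this step's barrier is 13.5 kcal/mol; in a conductor-like polarizable continuum model of toluene it is 15.2 kcal/mol; the shift with the change of medium is +1.7 kcal/mol. In the class as counted, 157 steps, the barrier shifts by a median of +1.5 kcal/mol, in eight of ten steps by +1.0 kcal/mol to +1.8 kcal/mol; this step is one of the counted; it lies within that span. With a further step of the class in view, the class's rule gives that step's barrier in the conductor-like model of toluene as the one in the gas phase plus 1.5 kcal/mol, in most cases within 0.5 kcal/mol (so far does the span reach from its median); the margin is on the shift alone, not on how true the continuum model is. On the present step 13.5 kcal/mol plus 1.5 kcal/mol comes out at 15.0 kcal/mol; in the conductor-like model of toluene the calculation finds 15.2 kcal/mol; the gap, 0.2 kcal/mol, lies inside the margin; the barrier in the gas phase, left as it is, lies 1.7 kcal/mol from the value computed in the conductor-like model of toluene.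

How often such an estimate holds was counted on some computed cases of the class; for further cases it may hold less often.

B3LYP-D3(BJ)/def2-SVP puts this step's gas-phase barrier too low: on the same geometries ωB97M-V/def2-TZVP gives 26.0 kcal/mol.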